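Hydrogen member: `[CH2:7]=[CH:9][CH:2]=[CH2:1].FC[CH:3]=[O:4]>>FC[C@@H:3]1[CH2:7][CH:9]=[CH:2][CH2:1][O:4]1`

Ethylthio member: `CCS/[CH:7]=[CH:9]/[CH:2]=[CH2:1].FC[CH:3]=[O:4]>>CCS[C@@H:7]1[CH:9]=[CH:2][CH2:1][O:4][C@H:3]1CF`

The pair shown is made of two reactions of a single class: each time, from left to right as drawn, a hetero-Diels-Alder reaction of a diene with a heterodienophile.

One change separates the two: the hydrogen member carries a hydrogen on C7, and the ethylthio member carries an ethylthio group there, joined to C7 through its sulfur. The left-hand side of each reaction holds two molecules. One is the diene, a chain of four carbons running C7, C9, C2, C1. The other is an aldehyde with C3 as its carbonyl carbon and O4 as its oxygen, and a fluoromethyl group on C3. The right-hand side of each holds one molecule, a six-membered ring made of C3, C7, C9, C2, C1 and O4. For both reactions, C7-C3 and C1-O4 are new bonds. C7-C9, C2-C1 and C3-O4 each drop to a single bond, and C9-C2 rises to a double bond. No pair of atoms bonded on the left-hand side comes apart entirely. On the left-hand side of the ethylthio member the group sits on the chain end C7. On the right-hand side it sits on the ring atom C7, bonded to C3 and C9. C7 is an atom whose bonds change, so on both sides the group stands directly on such an atom.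

A difference of 1.0 kcal/mol or less is too close to call; above that, the lower reaction energy is the more negative or less positive one; the same structures, optimised at B3LYP-D3(BJ)/def2-SVP, are used for both kinds of energy, and the harmonic frequencies come from that level; the level B3LYP-D3(BJ)/def2-SVP and the gas phase are common to the four reaction energies; a reaction energy is, for both members, the difference between the separate, relaxed molecules of the two sides, left-hand side subtracted from right-hand side; zero-point correction means adding, for each molecule, the energy that its harmonic vibrations keep at absolute zero.

In electronic energy the reaction energy of the hydrogen member is -30.0 kcal/mol and that of the ethylthio member -28.2 kcal/mol: a difference of 1.8 kcal/mol, and the hydrogen member lies lower.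

The hydrogen member's reaction energy in the zero-point-corrected energy amounts to -24.0 kcal/mol, the ethylthio member's to -22.1 kcal/mol; the difference comes to 1.9 kcal/mol, and the lower value belongs to the hydrogen member.

The difference, the ethylthio member's reaction energy less the hydrogen member's, is what a formal exchange would cost or give: the ethylthio member's reaction forwards together with the hydrogen member's backwards.

From electronic energy to the zero-point-corrected energy, +6.0 kcal/mol is the shift of the hydrogen member's reaction energy and +6.1 kcal/mol that of the ethylthio member's: the difference goes from +1.8 kcal/mol to +1.9 kcal/mol, a change of 0.1 kcal/mol.

In this class, where 1,373 pairs of 1,245 reactions are counted, signs aside, the median is 5.4 kcal/mol for a reaction energy's shift and 0.2 kcal/mol for a difference's change, and 0.4 kcal/mol bounds the change in eight pairs out of ten; of 977 pairs with a lower member in electronic energy, that member is still the lower in the zero-point-corrected energy in 948, the other one in none, and the call is too close in 29; this pair is one of the pairs counted for the class.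

For one more pair from the class, take the difference in the zero-point-corrected energy to be its value in electronic energy: within 0.4 kcal/mol of that value eight times out of ten; the lower member stays the lower in 948 of 977 pairs that can be ranked; for a single reaction energy the median shift is 5.4 kcal/mol: at least twice a difference's 0.2 kcal/mol; the counts compare one setting with the other and give no verdict on the harmonic treatment.

In this pair the difference changes by 0.1 kcal/mol, within the rule's 0.4 kcal/mol; in electronic energy as in the zero-point-corrected energy, the lower reaction energy belongs to the hydrogen member.

How often such an estimate holds was counted on some computed cases of the class; for further cases it may hold less often.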